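Shown `CS[C:1](=[S:4])[O:6][CH2:9][CH2:2]O[Si](C)(C)C>>CS[C:1]([SH:4])=[O:6].C[Si](C)(C)O[CH:2]=[CH2:9]`, the forecaster thought at once of a cyclic transition state. As drawn, from left to right, this step is a Chugaev elimination. The drawing can be read without any computing. C1 carries S4 through a double bond, and it also carries O6 and the methylthio group. O6 is joined to C9, C9 is joined to C2, and C2 bears H2 and the trimethylsiloxy group. On the product side the former H2 sits on S4, and C2 and C9 belong to the silylated alkene. H2-S4 forms, while H2-C2 and C9-O6 break. In the same step C2-C9 rises to a double bond, O6-C1 rises to a double bond and C1-S4 drops to a single bond.

The forecaster reasoned that S4 would reach over to H2 as C9-O6 lengthened. It reasoned that a carbon-hydrogen bond and a carbon-oxygen bond would both have to weaken before the new bonds could compensate. The forecaster expected the substituents to make the step somewhat easier than the unactivated parent. The forecaster mistook C2 for the site of growing electron deficiency, which in this elimination is C9, and so thought that the oxygen lone pair of the trimethylsiloxy group should stabilize that deficiency. That same oxygen should also stabilize the product by conjugation. The methylthio group was thought to keep S4 basic enough to accept the hydrogen. From these arguments the forecaster arrived at a barrier somewhat below that of the parent. For the geometry, it expected the carbon-oxygen cleavage to run ahead of the hydrogen transfer. C9-O6 should already be stretched at the saddle point, and H2-S4 should still be long. The forecaster concluded that the transition state would be central because bond breaking would be advanced while the hydrogen would still be roughly midway.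

What has to be established before anything else? A sceptic wants to know whether a genuine saddle point joins the two ends of this reaction. The optimised structure has a single imaginary frequency of 612i cm-1, and the path has a single stage. Which atoms carry the motion in that mode? Of the stretching of the three forming and breaking bonds in the imaginary mode, H2-S4 makes up 49%, and of the stretching of the three forming and breaking bonds in the imaginary mode, C9-O6 makes up 18%.

Next come the distances, one bond at a time. How far has the hydrogen moved from C2? The path opens with H2-C2 at 1.10 Å at the reactant end of the path and arrives at H2-C2 at 1.23 Å at the transition state. And the breaking bond to oxygen? The calculation starts from C9-O6 at 1.43 Å at the reactant end of the path and reaches C9-O6 at 2.04 Å at the transition state. The forecast of 2.00 Å for C9-O6 was 0.04 Å too short, which counts as a hit. That leaves the bond being made, which needs a yardstick. The yardstick is H2-S4 at 1.37 Å at the product end of the path, and the computed saddle point has H2-S4 at 1.85 Å at the transition state. The forecast of 1.65 Å for H2-S4 was 0.20 Å too short.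

Distances between different pairs of atoms cannot be compared directly, so a common measure is needed. By bond order is meant the Wiberg bond order in the IAO basis, by charge the IAO charge, at B3LYP-D3(BJ)/def2-SVP. The three bonds that form or break appear as H2-S4 with a bond order of 0.29 at the transition state, H2-C2 with a bond order of 0.60 and C9-O6 with a bond order of 0.34. The remaining bonds of the reacting frame appear as C2-C9 with a bond order of 1.28, O6-C1 with a bond order of 1.48 and C1-S4 with a bond order of 1.32.

Where does the charge go meanwhile? The calculation assigns O6 with a charge of -0.30 e at the reactant end of the path and O6 with a charge of -0.43 e at the transition state. For the sulfur it assigns S4 with a charge of -0.20 e at the reactant end of the path and S4 with a charge of -0.18 e at the transition state.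

How much of the journey has each bond made? C9-O6 stands at 63% of its change in bond order. H2-C2 stands at 36% of its change in bond order, and H2-S4 stands at 32% of its change in bond order. Setting the bonds against one another, at the transition state, C9-O6 is further along than H2-S4, and at the transition state, H2-C2 and H2-S4 are about equally far along. The three forming and breaking bonds have made 43% of their change in bond order on average at the transition state. The blind forecast that the transition state would be central holds: the saddle point is central.

Only the energy remains to be asked about, both across the whole step and at its summit. What follows is electronic energy at ωB97M-V/def2-TZVP on geometries from B3LYP-D3(BJ)/def2-SVP in the gas phase wherever nothing else is named, with each barrier counted from the minimum at the reactant end of the path. Across the step there is a reaction energy of 1.2 kcal/mol in electronic energy between the minima at the two ends of the path at ωB97M-V/def2-TZVP//B3LYP-D3(BJ)/def2-SVP in the gas phase. For the climb itself the calculation gives a 46.2 kcal/mol barrier in electronic energy above the minimum at the reactant end of the path at ωB97M-V/def2-TZVP//B3LYP-D3(BJ)/def2-SVP in the gas phase. The blind forecast of 29.0 kcal/mol for the barrier in electronic energy above the minimum at the reactant end of the path at ωB97M-V/def2-TZVP//B3LYP-D3(BJ)/def2-SVP in the gas phase was 17.2 kcal/mol too low.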